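In `C[C@@H:1]1[O:2]C[C@H](C)[O:3]1` the carbon C1 stands between the two ring oxygens O2 and O3 of a five-membered ring. It carries a methyl group and the hydrogen H1. A second methyl group sits on the ring carbon bonded to O3, and a methylene group links that carbon to O2. The labelled form `C[C@H]1C[O:2][C@@H:1](C)[O:3]1` makes the assignment explicit.

The product `C[C-:1]=[O+:2]C[C@H](C)[OH:3]` is an open chain. O3 has become a hydroxyl oxygen bearing the former H1, while C1 keeps its methyl group and O2 as its only neighbours, drawn with a formal negative charge on C1 and a formal positive charge on O2. Read from the two drawings, C1-O3 breaks and the ring opens, C1-H1 breaks, O3-H1 forms, and O2-C1 rises to a double bond. The hydrogen thus passes from C1 to the oxygen that leaves the same carbon. At the saddle point C1, O3 and H1 make up a three-membered ring of reacting atoms, with O2-C1 lying outside it.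

The saddle point and the minima on both sides of it were optimised at B3LYP-D3(BJ)/def2-SVP; the other levels considered are single points on those geometries. Two questions are open. How high is the barrier for a hydrogen shift across so small a ring, leading to a charge-separated product? And how does the number depend on the level at which it is evaluated?

As to conventions, barriers are counted from the minimum at the reactant end of the path; unless something else is named they are given in electronic energy, in the gas phase, at B3LYP-D3(BJ)/def2-SVP. The geometry's own level yields a barrier in electronic energy above the minimum at the reactant end of the path at B3LYP-D3(BJ)/def2-SVP in the gas phase that comes to 79.5 kcal/mol. For the energy of the open chain against the ring, the same treatment has a reaction energy in electronic energy between the minima at the two ends of the path at B3LYP-D3(BJ)/def2-SVP in the gas phase that comes to 65.2 kcal/mol.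

The nearest level by name leaves out the dispersion term, and the single points then furnish a barrier in electronic energy above the minimum at the reactant end of the path at B3LYP/def2-SVP//B3LYP-D3(BJ)/def2-SVP in the gas phase that comes to 80.3 kcal/mol. Concerning that term, at B3LYP-D3(BJ)/def2-SVP, in electronic energy, the D3(BJ) dispersion term moves the barrier, counted from the minimum at the reactant end of the path, by 0.8 kcal/mol, which counts as about the same. The accompanying value for the products is a reaction energy in electronic energy between the minima at the two ends of the path at B3LYP/def2-SVP//B3LYP-D3(BJ)/def2-SVP in the gas phase that comes to 65.7 kcal/mol.

The remaining level differs in both functional and basis set, and there the step has a barrier in electronic energy above the minimum at the reactant end of the path at M06-2X/def2-TZVP//B3LYP-D3(BJ)/def2-SVP in the gas phase that comes to 84.7 kcal/mol. The product side is described by a reaction energy in electronic energy between the minima at the two ends of the path at M06-2X/def2-TZVP//B3LYP-D3(BJ)/def2-SVP in the gas phase that comes to 64.5 kcal/mol. Against the geometry's own level, in electronic energy in the gas phase, the change from B3LYP-D3(BJ)/def2-SVP to M06-2X/def2-TZVP//B3LYP-D3(BJ)/def2-SVP raises the barrier, counted from the minimum at the reactant end of the path, by 5.2 kcal/mol.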